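On the ketene `O=[C:5]=[CH:9]Cl`, C9 bears a chlorine and a hydrogen and stands next to C5, which is double-bonded to C9 and to an unlabelled oxygen. On the aldehyde `C1COC([CH:7]=[O:2])O1`, C7 bears a hydrogen, is double-bonded to O2, and is joined to the acetal carbon of a dioxolane ring, the carbon that lies between the two ring oxygens. The product is `O=[C:5]1[C@H:9](Cl)[C@H:7](C2OCCO2)[O:2]1`. The step drawn here, read from left to right, is a [2+2] cycloaddition of a ketene with a carbonyl compound to a beta-lactone. The product contains every atom of the two reactants, and neither side carries a formal charge. Two bonds form between the two molecules. C9-C7 is a new carbon-carbon bond, joining the chlorine-bearing carbon of the ketene to the aldehyde carbon. C5-O2 is a new carbon-oxygen bond, joining the central ketene carbon to the aldehyde oxygen. In the same step, C9-C5 drops to a single bond. C7-O2 drops to a single bond as well. The product holds a four-membered ring with one oxygen in it. The chlorine and the dioxolane ring stand on adjacent ring carbons, C9 and C7, and each of these carbons is drawn with a defined configuration. All energies are electronic energies in the gas phase; each reaction energy is taken between the separate, relaxed molecules of the two sides; the two levels differ in how the energy is computed, not in the structures: the geometries are those of B3LYP-D3(BJ)/def2-SVP. For this step the calculation gives a reaction energy of -42.1 kcal/mol at B3LYP-D3(BJ)/def2-SVP and of -34.8 kcal/mol at B3LYP-D3(BJ)/def2-TZVP; the shift is +7.3 kcal/mol. Within the class, over 383 counted steps, shifts run from +5.4 kcal/mol to +7.4 kcal/mol in eight cases of ten, with a median of +6.3 kcal/mol; among those counted, this step lies inside that span. For a further step of this class, the estimate of the reaction energy at B3LYP-D3(BJ)/def2-TZVP is the value at B3LYP-D3(BJ)/def2-SVP plus 6.3 kcal/mol, with a margin of 1.1 kcal/mol, that span's farthest reach from its median; what the margin covers is the shift's spread among the counted steps, not the error of either level. Applied to this step, the rule turns -42.1 kcal/mol into -35.8 kcal/mol (plus 6.3 kcal/mol), against -34.8 kcal/mol at B3LYP-D3(BJ)/def2-TZVP, a gap of 1.0 kcal/mol, inside the margin.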